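Start with the drawing, and with the groups that sit on and next to the reacting atoms: `CC[C:8](=[O:1])/[C:4](c1ccccn1)=[C:9](/C)[O:2][SiH3:7]>>CC/[C:8]([O:1][SiH3:7])=[C:4](\c1ccccn1)[C:9](C)=[O:2]`. As drawn, from left to right, this step is a 1,5-shift of a silyl group between the two oxygens of a silyl enol ether of a 1,3-dicarbonyl compound.

What do you find around the carbonyl group in the reactant? C8 carries an ethyl group and a double bond to O1. Its neighbour C4 bears a pyridyl group, attached through the ring carbon next to the ring nitrogen, and C4 shares a double bond with C9. And C9? It carries a methyl group and O2, and O2 carries the silyl group, whose silicon is Si7 and holds three hydrogens. Read along the chain O1, C8, C4, C9, O2: there is one oxygen at each end, and the silicon sits on O2.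

Which bonds have to change? At the two ends, O1-Si7 forms and O2-Si7 breaks. Along the chain, O1-C8 drops to a single bond, C8-C4 rises to a double bond, C4-C9 drops to a single bond and C9-O2 rises to a double bond.

What about the groups on the chain? The ethyl, methyl and pyridyl groups keep their places, and none of their bonds stands among those that change; the three hydrogens stay on Si7 as well.

What is new in the product? You have a silyl enol ether on the ethyl side, with O1 bearing Si7, and a methyl ketone on the other side, with C9 as its carbonyl carbon and O2 as its oxygen.

Both barriers are electronic energies in the gas phase, counted from the reactant at its lowest located minimum, on geometries from B3LYP-D3(BJ)/def2-SVP. This step's barrier reads 4.7 kcal/mol at B3LYP-D3(BJ)/def2-SVP and 4.9 kcal/mol at ωB97M-V/def2-TZVP, a move by +0.2 kcal/mol. Over 49 steps of the class, computed alike, that change has a median of +0.1 kcal/mol; its middle eight tenths run from -0.5 kcal/mol to +0.5 kcal/mol: this step lies inside that span. A small median move, +0.1 kcal/mol: on a next step of this class computed alike allow for 0.6 kcal/mol around the barrier at B3LYP-D3(BJ)/def2-SVP with the median added: so near the sum came to the barrier at ωB97M-V/def2-TZVP in eight of ten or more of these steps. For this step too the sum came within the allowance: 4.8 kcal/mol, 0.1 kcal/mol from its barrier at ωB97M-V/def2-TZVP.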